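`C[Si](C)(C)[C:7](C)=[N+:5]=[N-:8].Cl[C:1]#[CH:3]`

Which bonds have to be made and which broken when these two molecules react?

C7-C3 and N8-C1 are the two bonds to make, in the step drawn as `C[Si](C)(C)[C:7](C)=[N+:5]=[N-:8].Cl[C:1]#[CH:3]>>C[Si](C)(C)[C@:7]1(C)[N:5]=[N:8][C:1](Cl)=[CH:3]1`. The step drawn here, read from left to right, is a 1,3-dipolar cycloaddition of a diazo compound to an alkyne.

No bond breaks outright. On the left stands `C[C:7](=[N+:5]=[N-:8])[Si](C)(C)C`. Its C7 carries a methyl group and a trimethylsilyl group and is doubly bonded to N5. N5 bears the formal positive charge, and N8, at the end of the chain, bears the formal negative charge. The partner, `[CH:3]#[C:1]Cl`, is an alkyne of two carbons: C1 carries the chlorine, C3 carries the hydrogen, and a triple bond joins them. On the right stands `C[C@:7]1([Si](C)(C)C)[CH:3]=[C:1](Cl)[N:8]=[N:5]1`, one neutral molecule with a ring of five atoms: C7, N5, N8, C1 and C3. The new bond C7-C3 joins the substituted carbon of the diazo compound to the hydrogen-bearing carbon of the alkyne. The new bond N8-C1 joins the end nitrogen to the chlorine-bearing carbon. C7-N5 drops to a single bond, and C3-C1 drops to a double bond. C7 now has four different neighbours, namely N5, C3, the methyl carbon and the silicon, and it is drawn with one definite configuration.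

Reaction energies are differences between the separate, relaxed molecules of the two sides; the comparison is of electronic energies in the gas phase; one set of geometries, optimised at B3LYP-D3(BJ)/def2-SVP, serves both levels. This step's reaction energy is -62.7 kcal/mol at B3LYP-D3(BJ)/def2-SVP and -65.3 kcal/mol at ωB97M-V/def2-TZVP; the shift is -2.6 kcal/mol. For this class (479 counted steps), the shift has its median at -2.4 kcal/mol; -4.2 kcal/mol to -0.6 kcal/mol holds eight of ten; this step is among those counted and lies inside that span. On a further step of the class, the estimate of the reaction energy at ωB97M-V/def2-TZVP is the value at B3LYP-D3(BJ)/def2-SVP less 2.4 kcal/mol; the margin is 1.8 kcal/mol (how far the span above reaches from its median); such a margin covers the move from one level to the other and says nothing of the error left at the second. This step by the rule: -62.7 kcal/mol less 2.4 kcal/mol comes to -65.1 kcal/mol; the value computed at ωB97M-V/def2-TZVP is -65.3 kcal/mol; the difference, 0.2 kcal/mol, is inside the margin.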